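Two molecules take part in this step, and the groups on their reacting atoms can be read off the drawing: `Cl[C:4]([CH:6]=[C:3]=[O:10])=[O:2].C[C:7](c1ccc(Cl)cc1)=[O:9]>>C[C@@:7]1(c2ccc(Cl)cc2)[O:2][C:4](Cl)=[CH:6][C:3](=[O:10])[O:9]1`. As drawn, from left to right, this step is a [4+2] cycloaddition of an alpha-oxoketene with a carbonyl compound to a 1,3-dioxin-4-one. In `Cl[C:4]([CH:6]=[C:3]=[O:10])=[O:2]`, C4 carries a chlorine and the doubly bonded O2, and its third bond runs to C6, a carbon with one hydrogen. C6 is doubly bonded to C3, the central carbon of the ketene, and C3 is doubly bonded to O10. The atoms O2, C4, C6 and C3 thus form a chain of four with a double bond at each end. In `C[C:7](c1ccc(Cl)cc1)=[O:9]`, the ketone carbon C7 carries a methyl group and a phenyl ring with a chlorine para to C7, and it is doubly bonded to O9. C7 bears no hydrogen. Two bonds form in this step: O2-C7 joins the oxygen of the acid chloride group to the ketone carbon, and C3-O9 joins the ketene carbon to the ketone oxygen. Among the drawn bonds, O2-C4 drops to a single bond, C6-C3 drops to a single bond, and C7-O9 drops to a single bond, while C4-C6 rises to a double bond. No bond breaks as drawn, and both chlorines stay on the carbons that carry them in the reactants. New in `C[C@:7]1(c2ccc(Cl)cc2)[O:9][C:3](=[O:10])[CH:6]=[C:4](Cl)[O:2]1` is a six-membered ring of C7, O2, C4, C6, C3 and O9. C7 now bears four different groups: the methyl group, the aryl ring, O2 and O9. C4 bears the chlorine and O2, and C3 bears O9 and the carbonyl oxygen O10. Barriers from the complex of the two partners, in electronic energy, in the gas phase, on geometries optimised at B3LYP-D3(BJ)/def2-SVP. The barriers here count from the complex to which the two molecules first bind: at B3LYP-D3(BJ)/def2-SVP it lies 9.0 kcal/mol below them, and from them the barrier would read -0.7 kcal/mol, a negative number. The depth of the complex is no sharp number here: in a double-zeta basis close partners borrow each other's basis functions, and that lowers both the complex and the transition state by a few kcal/mol against the separated molecules. Between B3LYP-D3(BJ)/def2-SVP and B3LYP-D3(BJ)/def2-TZVP this step's barrier moves by +1.5 kcal/mol: from 8.3 kcal/mol to 9.8 kcal/mol. That move has a median of +1.7 kcal/mol in its class (248 steps computed alike) and runs from +0.8 kcal/mol to +2.4 kcal/mol in eight of ten: this step lies inside that span. For a next step of this class computed alike: add the class's median to the barrier at B3LYP-D3(BJ)/def2-SVP and allow for 0.9 kcal/mol: in eight of ten or more of these steps the sum lay that near the barrier at B3LYP-D3(BJ)/def2-TZVP. For this step the sum is 10.0 kcal/mol and the barrier at B3LYP-D3(BJ)/def2-TZVP 9.8 kcal/mol: 0.2 kcal/mol apart, within the allowance; with nothing added the two barriers lie 1.5 kcal/mol apart; this step is one of the 248 steps counted.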